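`Fc1c(F)c(F)c(C[S:7][O:9][CH2:3][C:1]#[CH:8])c(F)c1F`

What sits on and next to the atoms that react? S7 carries O9 and a methylene carbon that links it to a benzene ring with five fluorine atoms, the pentafluorobenzyl group. O9 is joined to C3, a methylene carbon with two hydrogens. C3 is joined to C1, and C1 is joined to C8, the alkyne end, which bears one hydrogen.

What does the drawing put on each side? The reaction as drawn is `Fc1c(F)c(F)c(C[S:7][O:9][CH2:3][C:1]#[CH:8])c(F)c1F>>Fc1c(F)c(F)c(C[S@@:7]([CH:8]=[C:1]=[CH2:3])=[O:9])c(F)c1F`. As drawn, from left to right, this step is a [2,3]-sigmatropic rearrangement of a propargylic sulfenate to an allenyl sulfoxide. The left side is an open chain that runs from the pentafluorobenzyl group through S7, O9, C3 and C1 to C8. On the right side, S7 carries O9 as a sulfoxide oxygen, and C8, C1 and C3 make up the allene.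

Which bonds are new, and which are gone? C8-S7 forms, joining sulfur to the alkyne end of the chain. C3-O9 breaks, parting the oxygen from the methylene carbon. At the transition state, the reacting atoms S7, O9, C3, C1 and C8 form a ring of five atoms.

Which of the remaining links are drawn differently? O9-S7 rises to a double bond, and C1-C3 rises to a double bond. C8-C1 is drawn triple on the left and double on the right.

What do the reacting atoms carry on the product side? C8 bears S7 and one hydrogen. C1 bears no hydrogen and stands between two double bonds, and C3 is a methylene end. S7 bears O9, C8 and the pentafluorobenzyl group, and it is drawn as a stereocentre with a defined configuration.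

Reaction energies are differences between the reactant and the product, each at its lowest located minimum; the energies are electronic, in the gas phase; one set of geometries, optimised at B3LYP-D3(BJ)/def2-SVP, serves both levels. This step's reaction energy reads 2.4 kcal/mol at B3LYP-D3(BJ)/def2-SVP and -8.7 kcal/mol at B3LYP-D3(BJ)/def2-TZVP; that is a shift of -11.1 kcal/mol; so the reaction energy changes sign with the level. For this class (89 counted steps), the same change of level shifts the reaction energy by -11.8 kcal/mol in the median, by -12.8 kcal/mol to -11.3 kcal/mol in eight of ten; this step is among those counted and lies over that span. With a further step of this class in hand, the reaction energy at B3LYP-D3(BJ)/def2-TZVP is estimated as the one at B3LYP-D3(BJ)/def2-SVP less 11.8 kcal/mol, with a margin of 1.0 kcal/mol, as far as that span reaches from the median; what the margin covers is the shift's spread among the counted steps, not the error of either level. For this step the rule yields 2.4 kcal/mol less 11.8 kcal/mol, that is -9.4 kcal/mol; at B3LYP-D3(BJ)/def2-TZVP the calculation gives -8.7 kcal/mol, 0.7 kcal/mol away, inside the margin; a step beyond the span's end nearer the median can still lie inside the margin, which is the span's longer side.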